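`[H]/N=[C:1](N)\[N+:5](=[N:4]/[H])[NH-:9]`

Three atoms carry this rearrangement: at the saddle point the reacting atoms C1, N5 and N9 form a ring of three atoms, and the bonds that are made and lost lie within it. In the reactant `[H]/N=[C:1](N)\[N+:5](=[N:4]/[H])[NH-:9]` the amidine carbon C1 is attached to N5, which bears a formal positive charge, is doubly bonded to N4 and carries N9 as a neighbour with a formal negative charge. In the product `[H]/N=[C:1](/N)[NH:9]/[N:5]=[N:4]/[H]` the carbon sits on N9, both formal charges are gone, and the chain runs from C1 through N9 and N5 to N4. Read as a whole, `[H]/N=[C:1](N)\[N+:5](=[N:4]/[H])[NH-:9]>>[H]/N=[C:1](/N)[NH:9]/[N:5]=[N:4]/[H]` is a shift of the carbon substituent from one nitrogen to the adjacent one. The bond N9-C1 forms, and the bond C1-N5 breaks.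

Two questions are open for a case of this kind. How high does the saddle point lie above the reactant? And how does that height respond when the energy is evaluated at another level on structures that stay as they are? The saddle point and the minima on both sides were optimised at B3LYP-D3(BJ)/def2-SVP in the gas phase; every other level enters as a single point on those structures. As to convention, barriers are counted from the minimum at the reactant end of the path; unless something else is named they are given in electronic energy, in the gas phase, at B3LYP-D3(BJ)/def2-SVP.

At the geometry's own level the migration has a 42.8 kcal/mol barrier in electronic energy above the minimum at the reactant end of the path at B3LYP-D3(BJ)/def2-SVP in the gas phase. The accompanying change between the end points is a -23.4 kcal/mol reaction energy in electronic energy between the minima at the two ends of the path at B3LYP-D3(BJ)/def2-SVP in the gas phase.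

The natural next level keeps the basis set. The calculation then gives a 42.6 kcal/mol barrier in electronic energy above the minimum at the reactant end of the path at B3LYP/def2-SVP//B3LYP-D3(BJ)/def2-SVP in the gas phase. In the comparison, set against B3LYP-D3(BJ)/def2-SVP, B3LYP/def2-SVP//B3LYP-D3(BJ)/def2-SVP moves the barrier, counted from the minimum at the reactant end of the path, by 0.2 kcal/mol, which counts as about the same, both in electronic energy in the gas phase. For the two minima this level yields a -24.2 kcal/mol reaction energy in electronic energy between the minima at the two ends of the path at B3LYP/def2-SVP//B3LYP-D3(BJ)/def2-SVP in the gas phase.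

The two remaining levels both use a triple-zeta basis set. One of them returns a 44.1 kcal/mol barrier in electronic energy above the minimum at the reactant end of the path at M06-2X/def2-TZVP//B3LYP-D3(BJ)/def2-SVP in the gas phase. Here, set against B3LYP-D3(BJ)/def2-SVP, M06-2X/def2-TZVP//B3LYP-D3(BJ)/def2-SVP raises the barrier, counted from the minimum at the reactant end of the path, by 1.3 kcal/mol, both in electronic energy in the gas phase. Its value for the overall change is a -25.6 kcal/mol reaction energy in electronic energy between the minima at the two ends of the path at M06-2X/def2-TZVP//B3LYP-D3(BJ)/def2-SVP in the gas phase.

What does the last level make of the same saddle point? The step is assigned a 43.3 kcal/mol barrier in electronic energy above the minimum at the reactant end of the path at ωB97M-V/def2-TZVP//B3LYP-D3(BJ)/def2-SVP in the gas phase. Between the end points it finds a -25.8 kcal/mol reaction energy in electronic energy between the minima at the two ends of the path at ωB97M-V/def2-TZVP//B3LYP-D3(BJ)/def2-SVP in the gas phase. As for the barrier, set against B3LYP-D3(BJ)/def2-SVP, ωB97M-V/def2-TZVP//B3LYP-D3(BJ)/def2-SVP moves the barrier, counted from the minimum at the reactant end of the path, by 0.5 kcal/mol, which counts as about the same, both in electronic energy in the gas phase.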